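Start with what you can see in the drawing: `CCC[CH2:9][OH:6].FC(F)(F)[C:2](C1CC1)=[O:7]>>CCC[CH:9]=[O:6].FC(F)(F)[C@H:2](C1CC1)[OH:7]`. On one side stands an alcohol, where C9 carries a propyl chain, H9 and the oxygen O6, and O6 carries H6. On the other side, C2 is double-bonded to O7 and carries a trifluoromethyl group and a cyclopropyl ring. What has to change? H9-C9 and O6-H6 break, while H9-C2 and H6-O7 form. C9-O6 gains double-bond character, and C2-O7 drops to a single bond.

As drawn, from left to right, this step is an uncatalysed transfer of two hydrogens from an alcohol to a carbonyl group.

What would you expect from these structures alone? The forecaster pictured H9 and H6 moving in one motion. It reasoned that H9-C9 would have to stretch considerably along a bent path. The forecaster thought the trifluoromethyl group should make the transfer to C2 less costly. The cyclopropyl group was expected to do little either way. The forecaster expected the primary alcohol to be an unactivated donor.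

And the energy of the whole step? The forecaster reasoned that turning a primary alcohol into an aldehyde while reducing a ketone would normally cost energy. It reasoned that the trifluoromethyl group should destabilise this ketone's carbonyl. Relief from that should outweigh the aldehyde penalty, so the step should be mildly downhill.

How high is the barrier? One convention comes ahead of any energy: unless something else is named, barriers are counted from the separated molecules and given in electronic energy, in the gas phase, at ωB97M-V/def2-TZVP//B3LYP-D3(BJ)/def2-SVP. The calculation gives a 26.1 kcal/mol barrier at ωB97M-V/def2-TZVP//B3LYP-D3(BJ)/def2-SVP in the gas phase, in electronic energy, above the separated molecules. The blind forecast of 34.0 kcal/mol for the barrier in electronic energy above the separated molecules at ωB97M-V/def2-TZVP//B3LYP-D3(BJ)/def2-SVP in the gas phase lies 7.9 kcal/mol over the calculated value.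

From where do you count, though? Two partners offer you two zeros: the separated molecules and the complex they form. Now take the complex. The same saddle point carries a 32.8 kcal/mol barrier at ωB97M-V/def2-TZVP//B3LYP-D3(BJ)/def2-SVP in the gas phase, in electronic energy, above the complex of the two partners.

What about the level on which the geometries were optimised? Counted from the complex of the two partners the barrier in electronic energy at B3LYP-D3(BJ)/def2-SVP in the gas phase is 11.9 kcal/mol higher than counted from the separated molecules. Keep basis-set superposition in mind: with a double-zeta basis, partners that sit close use each other's basis functions, so the complex and the saddle point both come out a few kcal/mol too low relative to the separated molecules.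

Now leave the structures alone and change the method. What does each method give? One set of structures, the saddle point and the minima on both sides as optimised at B3LYP-D3(BJ)/def2-SVP, gives a barrier in electronic energy above the separated molecules in the gas phase of 16.9 kcal/mol at B3LYP-D3(BJ)/def2-SVP, 20.4 kcal/mol at B3LYP-D3(BJ)/6-31G(d), 23.2 kcal/mol at M06-2X/6-31G(d), 25.4 kcal/mol at ωB97X-D/6-311+G(d,p) and 26.1 kcal/mol at ωB97M-V/def2-TZVP.

How far does each one sit from the geometry's own level? With B3LYP-D3(BJ)/def2-SVP as the reference, B3LYP-D3(BJ)/6-31G(d)//B3LYP-D3(BJ)/def2-SVP gives a barrier, counted from the separated molecules, that is 3.5 kcal/mol higher, in electronic energy in the gas phase. Next, with B3LYP-D3(BJ)/def2-SVP as the reference, M06-2X/6-31G(d)//B3LYP-D3(BJ)/def2-SVP gives a barrier, counted from the separated molecules, that is 6.3 kcal/mol higher, in electronic energy in the gas phase. And with B3LYP-D3(BJ)/def2-SVP as the reference, ωB97X-D/6-311+G(d,p)//B3LYP-D3(BJ)/def2-SVP gives a barrier, counted from the separated molecules, that is 8.5 kcal/mol higher, in electronic energy in the gas phase.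

Where does the step lead? The path has a reaction energy of -3.5 kcal/mol at B3LYP-D3(BJ)/def2-SVP in the gas phase, in electronic energy, between the minima at the two ends of the path. It also has a reaction energy of -5.0 kcal/mol at ωB97M-V/def2-TZVP//B3LYP-D3(BJ)/def2-SVP in the gas phase, in electronic energy, between the minima at the two ends of the path. The molecules show a reaction energy of -3.0 kcal/mol at ωB97M-V/def2-TZVP//B3LYP-D3(BJ)/def2-SVP in the gas phase, in electronic energy, between the separate, relaxed molecules of the two sides. On the energy of the whole step, the blind forecast of -4.0 kcal/mol for the reaction energy in electronic energy between the separate, relaxed molecules of the two sides at ωB97M-V/def2-TZVP//B3LYP-D3(BJ)/def2-SVP in the gas phase lies 1.0 kcal/mol under the calculated value and counts as a hit.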